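`CN(C)C(=O)[C@@:3]1(C)[CH2:1][N:6]1[N:7]=O`

Look at C3-N6 and C1-N6 in this step: `CN(C)C(=O)[C@@:3]1(C)[CH2:1][N:6]1[N:7]=O>>CN(C)C(=O)[C:3](C)=[CH2:1].O=[N+:7]=[N-:6]`. Both have to break, and the drawing joins no new pair of atoms. In the drawing, C3-C1 rises to a double bond and N6-N7 rises to a double bond. As drawn, from left to right, this step is a cheletropic loss of nitrous oxide from an N-nitrosoaziridine.

The reactant holds a three-membered ring. Its atoms are C3, C1 and N6. Now see what sits on them: C3 carries a methyl group and the dimethylamide group, C1 is a methylene end with two hydrogens, and N6 carries the nitroso group through N7. The two ring carbons are plainly different, and that opens the questions for you. Do the two ring bonds break in step, or does one go ahead of the other? If one goes ahead, which one? And how high is the climb?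

Begin with the starting lengths. The ring has C3-N6 at 1.44 Å at the reactant end of the path and C1-N6 at 1.44 Å. Now go to the transition state, where the optimised structure has lengths of 1.98 Å for C3-N6 and 1.57 Å for C1-N6 at the transition state. What do those lengths mean for the bonding? Bond orders are Wiberg bond orders in the IAO basis and charges are IAO charges, at B3LYP-D3(BJ)/def2-SVP. On that count, the transition state carries C3-N6 with a bond order of 0.43 at the transition state and C1-N6 with a bond order of 0.78. How far has each bond travelled? C3-N6 has made 55% of its change in bond order, and C1-N6 has made 19% of its change in bond order. Which one is out in front, then? Along the path C1-N6 lags behind C3-N6.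

And the two bonds that end up double? You find C3-C1 with a bond order of 1.16 at the transition state and N6-N7 with a bond order of 1.45. What happens to the charge on N6 as C3-N6 stretches? The calculation has -0.13 e on N6 at the reactant end of the path and -0.24 e on N6 at the transition state. Where on the path does this point lie? The saddle point is early, and the path has a single stage.

Now for the energy. Unless something else is named, an energy here is an electronic energy with zero-point energy at ωB97M-V/def2-TZVP on geometries from B3LYP-D3(BJ)/def2-SVP in the gas phase, and a barrier is counted from the reactant at its lowest located minimum. How high is the climb? This step costs a 25.7 kcal/mol barrier in electronic energy with zero-point energy above the reactant at its lowest located minimum at ωB97M-V/def2-TZVP//B3LYP-D3(BJ)/def2-SVP in the gas phase. And where does it end? The calculation closes the step with a reaction energy in electronic energy with zero-point energy between the separate, relaxed molecules of the two sides at ωB97M-V/def2-TZVP//B3LYP-D3(BJ)/def2-SVP in the gas phase that comes to -23.3 kcal/mol.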